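`C[C:6]#[N+:2][S-:8].c1coc([CH:3]=[O:1])n1`

Exam question: what is "the barrier" of this step, and how does its value depend on the kind of energy and on the point from which it is counted?

The nitrile carbon C6 carries a methyl group and is bonded to N2, which bears the formal positive charge. N2 is also bonded to the terminal sulfur S8, which bears the formal negative charge. In the other partner, the carbonyl carbon C3 carries one hydrogen and an oxazole ring, and O1 is its carbonyl oxygen. The reaction as drawn is `C[C:6]#[N+:2][S-:8].c1coc([CH:3]=[O:1])n1>>C[C:6]1=[N:2][S:8][O:1][C@H:3]1c1ncco1`. Two bonds form, C6-C3 and S8-O1, so a five-membered ring closes through C6, N2, S8, O1 and C3. C3-O1 drops to a single bond, and C6-N2 drops from a triple to a double bond. The step drawn here, read from left to right, is a 1,3-dipolar cycloaddition of a nitrile sulfide to a carbonyl group. This way round is computed here as a rival to the other one; whether partners of these two kinds take it in an experiment is not said here.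

How high is the saddle point? How does that height change from one kind of energy to the next, and from one zero of the count to the other?

To fix the convention, energies are given in electronic energy at ωB97M-V/def2-TZVP//B3LYP-D3(BJ)/def2-SVP in the gas phase, unless something else is named, and a barrier is counted from the separated molecules. Bare electronic energy gives the step a 14.3 kcal/mol barrier in electronic energy above the separated molecules at ωB97M-V/def2-TZVP//B3LYP-D3(BJ)/def2-SVP in the gas phase. Zero-point energy is the vibrational energy that a molecule retains even in its lowest quantum state. With that term included, the step has a 15.4 kcal/mol barrier in electronic energy with zero-point energy above the separated molecules at ωB97M-V/def2-TZVP//B3LYP-D3(BJ)/def2-SVP in the gas phase. Enthalpy brings a 14.6 kcal/mol barrier in enthalpy above the separated molecules at ωB97M-V/def2-TZVP//B3LYP-D3(BJ)/def2-SVP in the gas phase. The next kind of energy is free energy, which gives a 27.3 kcal/mol barrier in free energy (harmonic, 1 atm) above the separated molecules at ωB97M-V/def2-TZVP//B3LYP-D3(BJ)/def2-SVP in the gas phase. The treatment of the low modes enters next, with a 27.9 kcal/mol barrier in free energy (low modes after Grimme, 1 atm) above the separated molecules at ωB97M-V/def2-TZVP//B3LYP-D3(BJ)/def2-SVP in the gas phase. A change of standard state yields a 25.4 kcal/mol barrier in free energy (harmonic, 1 M) above the separated molecules at ωB97M-V/def2-TZVP//B3LYP-D3(BJ)/def2-SVP in the gas phase. With the low-mode treatment as well, the step shows a 26.0 kcal/mol barrier in free energy (low modes after Grimme, 1 M) above the separated molecules at ωB97M-V/def2-TZVP//B3LYP-D3(BJ)/def2-SVP in the gas phase.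

Where does the count begin: at the separated molecules, or at the complex that the two partners form? From the complex, the calculation finds a 20.8 kcal/mol barrier in electronic energy above the complex of the two partners at ωB97M-V/def2-TZVP//B3LYP-D3(BJ)/def2-SVP in the gas phase. The free energy from that same zero appears as a 23.0 kcal/mol barrier in free energy (low modes after Grimme, 1 atm) above the complex of the two partners at ωB97M-V/def2-TZVP//B3LYP-D3(BJ)/def2-SVP in the gas phase.

How far apart do the two zeros lie? Counted from the complex of the two partners the barrier in electronic energy at B3LYP-D3(BJ)/def2-SVP in the gas phase is 8.5 kcal/mol higher than counted from the separated molecules. One caution: in a basis of this size each partner borrows the other's basis functions once the two are close, which lowers the complex and the transition state by a few kcal/mol against the separated molecules (basis-set superposition).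

Where does the step lead? The step has a -19.1 kcal/mol reaction energy in electronic energy between the minima at the two ends of the path at ωB97M-V/def2-TZVP//B3LYP-D3(BJ)/def2-SVP in the gas phase. The path shows a -5.5 kcal/mol reaction energy in electronic energy between the minima at the two ends of the path at B3LYP-D3(BJ)/def2-SVP in the gas phase.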